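`C[C@@:1]1(c2cccc(C#N)c2)[CH2:4][C:8](=O)[O:9]1`

The bonds in play are C4-C1, O9-C8, C4-C8 and C1-O9, all labelled in `C[C@@:1]1(c2cccc(C#N)c2)[CH2:4][C:8](=O)[O:9]1>>C[C:1](c1cccc(C#N)c1)=[O:9].O=[C:8]=[CH2:4]`. The step drawn here, read from left to right, is a [2+2] cycloreversion of a beta-lactone to a ketene and a carbonyl compound.

Start on the left. The reactant is a four-membered ring of C1, C4, C8 and O9, closed by four single bonds. Going round it: C1 is bonded to C4, C4 to C8, C8 to O9, and O9 back to C1. C8 is the lactone carbonyl carbon, carrying an exocyclic oxygen on a double bond as well as its two ring bonds. C4 is a methylene carbon, with two hydrogens beside its ring bonds. C1 is quaternary: beyond its ring bonds to C4 and O9 it bears a methyl group and a phenyl ring, and that phenyl ring has a cyano group meta to the point of attachment. C1 is also the one stereocentre of the molecule as drawn. O9 is the ring oxygen, bonded to C1 and C8 alone.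

Two bonds break, C4-C1 and O9-C8, and they sit on opposite edges of the ring and share no atom. Cutting both leaves two fragments: C1 with O9, and C4 with C8. In the first, C1-O9 rises to a double bond; in the second, C4-C8 rises to a double bond. No bond of the methyl group, the phenyl ring or the cyano group changes.

New on the right: `C[C:1](=[O:9])c1cccc(C#N)c1` is an aryl ketone, with C1 now a carbonyl carbon and its stereocentre gone. `[CH2:4]=[C:8]=O` is ketene, where C8 now bears two double bonds, one to C4 and one to its oxygen.

Electronic energies in the gas phase, barriers from the reactant at its lowest located minimum; both levels on geometries from B3LYP-D3(BJ)/def2-SVP. -2.4 kcal/mol: by so much this step's barrier moves from B3LYP-D3(BJ)/def2-SVP, 47.8 kcal/mol, to B3LYP-D3(BJ)/def2-TZVP, 45.4 kcal/mol. The class's own record, 164 steps computed alike: a median move of -2.8 kcal/mol, eight of ten from -3.6 kcal/mol to -2.3 kcal/mol: this step lies inside that span. In eight of ten or more of these steps the class's median, added to the barrier at B3LYP-D3(BJ)/def2-SVP, gave the barrier at B3LYP-D3(BJ)/def2-TZVP to within 0.8 kcal/mol: on a next step of the class computed alike allow for that much. This step's own sum, 45.0 kcal/mol, misses its barrier at B3LYP-D3(BJ)/def2-TZVP by 0.4 kcal/mol: within the allowance; without the median added the miss is 2.4 kcal/mol; this step is one of the 164 steps counted. On the same geometries the more reliable ωB97M-V/def2-TZVP gives this step a barrier of 54.4 kcal/mol.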